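At the reactant end of the path stands a five-membered ring, `Fc1ccc(-c2ccc([C:2]3=[CH:7][C:10](=[O:5])[C:3](=[O:4])[O:6]3)cc2)cc1`. Going round it, the atoms are O6, C2, C7, C10 and C3. C2 and C7 share the double bond of the ring, and C7 bears the one hydrogen on the ring. C10 carries O5 and C3 carries O4, each as a carbonyl oxygen, so the two carbonyl carbons stand side by side, and C3 is bonded to O6 as well. On C2 sits the aryl substituent, two linked benzene rings, the outer one carrying fluorine.

The step as drawn is `Fc1ccc(-c2ccc([C:2]3=[CH:7][C:10](=[O:5])[C:3](=[O:4])[O:6]3)cc2)cc1>>Fc1ccc(-c2ccc([C:2]([CH:7]=[C:10]=[O:5])=[O:6])cc2)cc1.[C-:3]#[O+:4]`. The step drawn here, read from left to right, is a loss of carbon monoxide from a furan-2,3-dione to an alpha-oxoketene.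

Two bonds break, O6-C3 and C3-C10, and both belong to C3. C3 leaves with O4 as carbon monoxide, `[C-]#[O+]`, and the open chain `[O:5]=[C:10]=[CH:7][C:2](=[O:6])c1ccc(-c2ccc(F)cc2)cc1` remains. In that chain O6-C2 rises to a double bond, C7-C2 drops to a single bond and C10-C7 rises to a double bond; in the carbon monoxide C3-O4 rises to a triple bond. C2 now carries O6 as a carbonyl oxygen beside the aryl substituent, while C7, C10 and O5 make up the ketene end, with the hydrogen still on C7.

Unless something else is named, an energy here is an electronic energy at B3LYP-D3(BJ)/def2-SVP in the gas phase, and a barrier is counted from the minimum at the reactant end of the path. By bond order is meant the Wiberg bond order in the IAO basis, by charge the IAO charge. The atoms to watch are O6, C3 and C10. At 2% of the stretch of the path in which the bonds change the electronic energy at B3LYP-D3(BJ)/def2-SVP in the gas phase is 6.0 kcal/mol above the minimum at the reactant end of the path, with O6-C3 at 1.49 Å (bond order 0.87), C3-C10 at 1.62 Å (0.83).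

The path has a single stage. Where along the path does the transition state lie? The transition state lies at 49% of the stretch of the path in which the bonds change.

How high does the transition state stand? The calculation gives a barrier of 28.7 kcal/mol in electronic energy above the minimum at the reactant end of the path at B3LYP-D3(BJ)/def2-SVP in the gas phase. Beside it stands a barrier of 28.2 kcal/mol in electronic energy above the minimum at the reactant end of the path at ωB97M-V/def2-TZVP//B3LYP-D3(BJ)/def2-SVP in the gas phase.

How far have the two breaking bonds come at that saddle point? The two breaking bonds have made 68% of their change in bond order at the transition state, on average: by that measure (under 40% early, over 60% late) it is late; where it lies on the way, in per cent of the stretch, is another measure.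

Do O6-C3 and C3-C10 change together, or one after the other? Along the path O6-C3 changes before C3-C10. O6-C3 is half changed at 26% of the stretch of the path in which the bonds change, and C3-C10 is half changed at 43% of that stretch.

Which of the two stands further along at the transition state? At the transition state, O6-C3 is further along than C3-C10.

The atoms O6, C3 and C10 come up once more on the product side of the transition state. At 98% of the stretch of the path in which the bonds change the electronic energy at B3LYP-D3(BJ)/def2-SVP in the gas phase is 23.8 kcal/mol above the minimum at the reactant end of the path, with O6-C3 at 2.47 Å (bond order 0.07), C3-C10 at 2.71 Å (0.05). The point at 98% of that stretch is not the path's end: its energy stands 4.3 kcal/mol above the minimum at the product end of the path. The step comes with a reaction energy of 19.5 kcal/mol in electronic energy between the minima at the two ends of the path at B3LYP-D3(BJ)/def2-SVP in the gas phase.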